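Read the groups on the reacting atoms straight off the drawing: `COc1ccccc1[B@@H-:3](C)[N+:1](C)=[CH2:4]>>COc1ccccc1[B:3](C)[N:1](C)[CH3:4]`.

As drawn, from left to right, this step is a hydride shift from boron to carbon in the Lewis adduct of a borane and an imine. The step starts from the Lewis adduct of the borane and the imine, and the B-N bond stays; the saddle point and the path are computed here for that adduct alone, in the gas phase.

In the reactant, B3 carries four groups: H3, a methyl group, N1 and an ortho-methoxyphenyl ring. N1 carries a methyl group as well as B3 and is double-bonded to C4, a methylene end with two hydrogens of its own. The drawing puts a formal minus charge on B3 and a formal plus charge on N1. H3 stands on one end of the B3-N1 link and C4 on the other. H3 passes from B3 to C4: H3-C4 forms and B3-H3 breaks. C4-N1 drops to a single bond. In the product, C4 is a methyl group, so N1 bears two methyl groups beside B3. B3 bears three groups: the ortho-methoxyphenyl ring, a methyl group and N1. Neither atom carries a formal charge there, and the product is neutral.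

The level is B3LYP-D3(BJ)/def2-SVP throughout, and the kind of energy is electronic; every structure stays as optimised in the gas phase; a solvent model changes the energy alone; each barrier stands above the reactant at its lowest located minimum. In the gas phase this step's barrier is 29.6 kcal/mol; in a conductor-like polarizable continuum model of toluene it is 31.0 kcal/mol: the change of medium shifts the barrier by +1.4 kcal/mol. In the class as counted, 108 steps, the median of the shifts is +1.4 kcal/mol, and +1.0 kcal/mol to +1.8 kcal/mol is the span of eight in ten; this step belongs to those counted and lies within that span. Turning to a further step of this class, to get the barrier in the conductor-like model of toluene, add 1.4 kcal/mol to the one in the gas phase, plus or minus 0.4 kcal/mol, the span's greatest distance from the median; the margin speaks of the shift alone and leaves open whether the continuum model is right. Put to this step, the rule gives 29.6 kcal/mol plus 1.4 kcal/mol, or 31.0 kcal/mol: to the tenth the barrier computed in the conductor-like model of toluene; without the 1.4 kcal/mol of the rule the gap is 1.4 kcal/mol.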